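`CC(=O)[C@H]1[C@H](N(C)C)[C@@H:6]2[CH:9]=[CH:5][C@H:4]1[C:8](=O)[O:1]2`

Which bonds change when this bicyclic adduct gives up carbon dioxide, and what stands on each side of the step?

The bonds at stake are C4-C8 and C6-O1, both to be broken, in this reaction: `CC(=O)[C@H]1[C@H](N(C)C)[C@@H:6]2[CH:9]=[CH:5][C@H:4]1[C:8](=O)[O:1]2>>O=[C:8]=[O:1].CC(=O)[C@H]1[C@H](N(C)C)[CH:6]=[CH:9][CH:5]=[CH:4]1`. The step drawn here, read from left to right, is a retro-Diels-Alder loss of carbon dioxide from the bicyclic adduct of a 2-pyrone and an alkene.

Let us take the left side with care, where one molecule stands: `CC(=O)[C@H]1[C@H](N(C)C)[C@@H:6]2[CH:9]=[CH:5][C@H:4]1[C:8](=O)[O:1]2`. Its carbon ring has six members. C4 and C6 are the two bridgeheads, each bearing one hydrogen. Between them run three links of two atoms each. The one on the lactone side starts at C4 with C8, a carbonyl carbon, and reaches C6 through O1, the oxygen singly bonded to C8. The second link is the drawn double bond between C5 and C9, with C5 bonded to C4 and C9 bonded to C6. The third is a pair of ring carbons: the one bonded to C4 bears an acetyl group, and the one bonded to C6 bears a dimethylamino group.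

On the right stand two separate molecules. One is carbon dioxide, `O=[C:8]=[O:1]`, made of C8, O1 and the carbonyl oxygen of the bridge. The other is `CC(=O)[C@@H]1[CH:4]=[CH:5][CH:9]=[CH:6][C@H]1N(C)C`, a six-membered carbon ring with two double bonds, in which C4 and C6 are the ends of the diene.

No link between atoms that were apart is new on the product side. What is new lies in the bond orders. C4-C5 rises to a double bond, and C9-C6 rises to a double bond. O1-C8 rises to a double bond as well. C5-C9 drops to a single bond.

The energies are electronic, in the gas phase; one set of geometries, optimised at B3LYP-D3(BJ)/def2-SVP, serves both levels; a reaction energy is the difference between the separate, relaxed molecules of the two sides. For this step the calculation gives a reaction energy of -2.9 kcal/mol at B3LYP-D3(BJ)/def2-SVP and of -1.0 kcal/mol at ωB97M-V/def2-TZVP: the reaction energy shifts by +1.9 kcal/mol. Among the 384 steps counted for this class, the shift has its median at +1.5 kcal/mol; +0.7 kcal/mol to +2.7 kcal/mol holds eight of ten; among those counted, this step lies inside that span. As to a further step of the class, the class's rule gives that step's reaction energy at ωB97M-V/def2-TZVP as the one at B3LYP-D3(BJ)/def2-SVP plus 1.5 kcal/mol, with a margin of 1.2 kcal/mol (how far that span reaches from its median); it is the shift's spread that the margin measures: how near either level comes to the true value is another matter. For this step the rule yields -2.9 kcal/mol plus 1.5 kcal/mol, that is -1.4 kcal/mol; the calculation at ωB97M-V/def2-TZVP has -1.0 kcal/mol; the two values lie 0.4 kcal/mol apart, inside the margin.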